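The question is how high the barrier is for the step `N#Cc1cnc[c:7]([N:1]=[N+:9]=[N-:2])[n:5]1>>N#Cc1cnc[c:7]2[n:1][n:9][n:2][n:5]12`, and what its transition state looks like, including the length of the new bond at that point.

The forecaster could see only the structures, the bonds that change, the level and the medium; it could see no number of the calculation. In the drawing, the azide chain of N1, N9 and N2 stands on C7, and C7 is bonded to the ring nitrogen N5. The ring carbon next to N5 bears the cyano group. The one bond drawn as new is N5-N2, so a five-membered ring of C7, N1, N9, N2 and N5 closes onto the six-membered ring. The step drawn here, read from left to right, is an azide-tetrazole ring closure.

The forecaster reasoned that the lone pair on N5 would attack N2 as the azide bent. It expected the cyano group and the electron-poor ring to make N5 a moderate nucleophile, and that should push the barrier upward. The forecaster judged that the planar framework would keep N5 and N2 within reach, and that the entropic cost would be small. The forecaster reasoned that the forming bond would lie somewhat past the midpoint in length at the transition state, and that the bending of the azide would be partly done. It concluded that the transition state would be central.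

Now the calculation. Here the level is ωB97M-V/def2-TZVP//B3LYP-D3(BJ)/def2-SVP in the gas phase, energies are told in free energy (harmonic, 1 atm) and a barrier is measured from the minimum at the reactant end of the path, save where something else is named. The saddle point carries a single imaginary frequency of 326i cm-1, and the path runs in one stage. For the climb to it, the calculation gives a barrier that comes to 23.2 kcal/mol in free energy (harmonic, 1 atm) above the minimum at the reactant end of the path at ωB97M-V/def2-TZVP//B3LYP-D3(BJ)/def2-SVP in the gas phase. The blind forecast of 26.0 kcal/mol for the barrier in free energy (harmonic, 1 atm) above the minimum at the reactant end of the path at ωB97M-V/def2-TZVP//B3LYP-D3(BJ)/def2-SVP in the gas phase lies 2.8 kcal/mol over the calculated value. For the step as a whole, the computed result is a 3.5 kcal/mol reaction energy in free energy (harmonic, 1 atm) between the minima at the two ends of the path at ωB97M-V/def2-TZVP//B3LYP-D3(BJ)/def2-SVP in the gas phase.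

Bond orders are Wiberg bond orders in the IAO basis and charges are IAO charges, at B3LYP-D3(BJ)/def2-SVP. Turning to the new bond, the optimised structure has an N5-N2 distance of 1.90 Å at the transition state. The forecast of 1.95 Å for N5-N2 is 0.05 Å longer than the calculated value and counts as a hit. The product shows an N5-N2 distance of 1.34 Å at the product end of the path.

The charges on the two reacting nitrogens come next, with N5 with a charge of -0.28 e at the reactant end of the path and N5 with a charge of -0.15 e at the transition state. The other end of the new bond shows N2 with a charge of -0.10 e at the reactant end of the path and N2 with a charge of -0.04 e at the transition state.

What remains is the look of the saddle point. The forming bond has a bond order of 0.52 for N5-N2, with a bond order of 1.25 for C7-N1 and a bond order of 2.07 for N9-N2 beside it. N5-N2 has covered 41% of the way to its product bond order. The blind forecast that the transition state would be central holds: this is a central transition state.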